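Which bonds have to be made and broken, label by label, in `FC(F)(F)[C:5]#[N+:1][O-:7].COC(=O)[C:8](SC)=[CH2:4]>>COC(=O)[C@@:8]1(SC)[O:7][N:1]=[C:5](C(F)(F)F)[CH2:4]1`? The step drawn here, read from left to right, is a 1,3-dipolar cycloaddition of a nitrile oxide to an alkene.

Take the left-hand molecule, `[O-:7][N+:1]#[C:5]C(F)(F)F`. You see a chain of three heavy atoms, C5, N1 and O7: C5 is triply bonded to N1, and N1 carries a single bond to O7. N1 bears the formal plus charge, O7 the formal minus charge, and C5 carries the trifluoromethyl group as its one substituent. Now the partner, `[CH2:4]=[C:8](SC)C(=O)OC`. What is it made of? A carbon-carbon double bond, C4-C8, with two hydrogens on C4, a methylene end, and two groups on C8: a methylthio group attached through sulfur and a methyl ester attached through its carbonyl carbon.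

What must you connect? Look at the two ends of the chain. C5 meets C4, and C5-C4 forms. O7 meets C8, and O7-C8 forms. Which bond breaks? None of the drawn bonds is lost outright. C5-N1, triple in the reactant, drops to a double bond. C4-C8 drops to a single bond. O7-N1 is drawn as a single bond on both sides of the arrow, and the formal charges on N1 and O7 are gone from the product.

So what do you hold at the end, `COC(=O)[C@:8]1(SC)[CH2:4][C:5](C(F)(F)F)=[N:1][O:7]1`? A five-membered ring of O7, N1, C5, C4 and C8, with no formal charge on any atom. C8 now bears O7, the methylthio group and the ester group, and it is a stereocentre, drawn as one enantiomer. C4 stands as a methylene between C5 and C8.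

Geometries from B3LYP-D3(BJ)/def2-SVP; on them electronic energies in the gas phase, barriers from the complex of the two partners. From the separated molecules this step's barrier at B3LYP-D3(BJ)/def2-SVP reads 1.7 kcal/mol; they first bind to a complex 8.9 kcal/mol below them, and from that complex the barriers here are counted. Keep basis-set superposition in mind: with a double-zeta basis, partners that sit close use each other's basis functions, so the complex and the saddle point both come out a few kcal/mol too low relative to the separated molecules. -0.1 kcal/mol: by so much this step's barrier moves from B3LYP-D3(BJ)/def2-SVP, 10.6 kcal/mol, to B3LYP-D3(BJ)/def2-TZVP, 10.5 kcal/mol. The 1,474 steps of its class computed alike show +0.7 kcal/mol in the median for that change, eight of ten between +0.1 kcal/mol and +1.2 kcal/mol: this step lies under the lower end of that span. For a next step of this class computed alike: add the class's median to the barrier at B3LYP-D3(BJ)/def2-SVP and allow for 0.6 kcal/mol: in eight of ten or more of these steps the sum lay that near the barrier at B3LYP-D3(BJ)/def2-TZVP. For this step the sum did not come within the allowance: 11.3 kcal/mol, 0.8 kcal/mol from its barrier at B3LYP-D3(BJ)/def2-TZVP; without the median added the miss is 0.1 kcal/mol; this step is one of the 1,474 steps counted.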